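`C=CC[N+:4](=[CH2:7])[O-:6].C1CC1[CH:5]=[CH2:1]>>C=CC[N:4]1[CH2:7][C@H:5](C2CC2)[CH2:1][O:6]1`

`C=CC[N+:4](=[CH2:7])[O-:6].CC(=O)O[CH:5]=[CH2:1]>>C=CC[N:4]1[CH2:7][C@@H:5](OC(C)=O)[CH2:1][O:6]1`

As drawn, from left to right, either reaction is a 1,3-dipolar cycloaddition of a nitrone to an alkene.

The single change between the two structures is the group on C5: the cyclopropyl member carries a cyclopropyl ring there, and the acetoxy member carries an acetoxy group, bonded to C5 through its ester oxygen. Everything else in the two drawings is shared. The nitrone is the same molecule in both reactions: N4 carries the formal positive charge, O6 carries the formal negative charge, C7 is a methylene carbon double-bonded to N4, and an allyl group sits on N4. The double bond of that allyl group stays untouched. The partner in each reaction is a monosubstituted alkene, with C1 as its unsubstituted methylene end and C5 as the carbon that bears the group. Two new bonds form, C7-C5 and O6-C1, and no drawn bond breaks. C7-N4 drops to a single bond, and so does C5-C1. The changed group stands directly on a reacting atom: C5 gains a bond to C7. Each product is a saturated five-membered ring of N4, C7, C5, C1 and O6, and C5 is a stereocentre in both as drawn.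

The geometries come from the gas phase for both media; the numbers compared are electronic energies at B3LYP-D3(BJ)/def2-SVP; a gap is called only where it is larger than 1.0 kcal/mol; a barrier means, for both members, the height above the separated molecules.

The cyclopropyl member's barrier stands at 9.1 kcal/mol and the acetoxy member's at 6.6 kcal/mol in the gas phase; the gap is 2.5 kcal/mol, and the lower barrier is the acetoxy member's.

The barriers in a conductor-like polarizable continuum model of acetonitrile are 11.8 kcal/mol for the cyclopropyl member and 9.5 kcal/mol for the acetoxy member: the acetoxy member has the lower barrier, by 2.3 kcal/mol.

The barriers move by +2.7 kcal/mol for the cyclopropyl member and by +2.9 kcal/mol for the acetoxy member between the gas phase and the conductor-like model of acetonitrile; the acetoxy member's barrier less the cyclopropyl member's makes a gap of -2.5 kcal/mol before the change and of -2.3 kcal/mol after, a move of 0.2 kcal/mol.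

For the 211 pairs counted in this class, which 286 reactions make up, the median size of a barrier's move is 3.0 kcal/mol, that of a gap's move 0.5 kcal/mol; 1.0 kcal/mol or less is the move of eight gaps in ten; where the gap is called in the gas phase, in 136 pairs, the order holds in the conductor-like model of acetonitrile in 115, turns in 2 and is too close to call in 19; the count takes in this pair too.

For a further pair of this class, carry the gap over from the gas phase to the conductor-like model of acetonitrile unchanged and allow 1.0 kcal/mol, which covers eight cases of ten; a single barrier is another matter: its median move, 3.0 kcal/mol, is at least twice the gap's, 0.5 kcal/mol; none of these numbers says how accurate the continuum model is.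

This pair's own move of the gap, 0.2 kcal/mol, lies within the 1.0 kcal/mol that covers eight cases of ten; the order of the two holds, with the acetoxy member the lower in the gas phase as in the conductor-like model of acetonitrile.

How often such an estimate holds was counted on some computed cases of the class; for further cases it may hold less often.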